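The whole job in `O=[N+]([O-])c1cccc([N:8]=[N+:6]=[N-:1])c1.C[C:9]#[CH:2]>>C[c:9]1[n:8](-c2cccc([N+](=O)[O-])c2)[n:6][n:1][cH:2]1` comes down to making two bonds, N8-C9 and N1-C2, and the drawing breaks none outright. On the left stand two small building blocks. The azide `[N-:1]=[N+:6]=[N:8]c1cccc([N+](=O)[O-])c1` is a benzene ring carrying a chain of three nitrogens: N8 is bonded to the ring, N6 stands in the middle with a formal plus charge, and N1 stands at the free end with a formal minus charge. The same ring also carries a nitro group. The alkyne `[CH:2]#[C:9]C` is propyne, with C9 and C2 joined by the triple bond. On the right stands the product `Cc1cnnn1-c1cccc([N+](=O)[O-])c1`, a triazole that carries the same aryl ring.

As drawn, from left to right, this step is a 1,3-dipolar cycloaddition of an azide to an alkyne.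

Now the reacting atoms, one at a time, as a chemist planning the reaction walks through them. N8 is the azide nitrogen that carries the aryl ring, and it takes on C9 as a new partner. C9 is the inner alkyne carbon, and it carries the methyl group. N1 is the bare end of the azide, with no group on it, and it takes on C2 as a new partner. C2 is the terminal alkyne carbon, and it carries one hydrogen. N6 gains no new partner and stays between N8 and N1.

On the aryl ring, the nitro group sits meta to the azide: one ring carbon lies between the carbon bonded to N8 and the carbon that bears the nitro group. That puts the nitro group on neither a reacting atom nor a neighbour of one.

As drawn, the aryl-bearing end of the azide meets the methyl-bearing end of the alkyne, and the bare end of the azide meets the hydrogen-bearing end. N8-N6 and N6-N1 are drawn as double bonds in the azide, and C9-C2 as a triple bond in the alkyne; in the product each of these is a bond of the ring. Going round that ring one meets N8, N6, N1, C2 and C9, and then N8 again. The methyl group on C9 and the aryl ring on N8 stand on neighbouring ring atoms, and C2, with its hydrogen, sits beside N1. At the saddle point the reacting atoms form a ring of five atoms.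

How far a bond has come means the share that it has made of its change in Wiberg bond order between the path's two ends; energies are electronic, at B3LYP-D3(BJ)/def2-SVP, in the gas phase, counted from the complex of the two partners. The barrier comes to 19.4 kcal/mol, the reaction energy to -63.7 kcal/mol. At the saddle point N8-C9 measures 2.33 Å (bond order 0.22) and N1-C2 measures 2.05 Å (bond order 0.36). At the saddle point the two forming bonds have come 23% of their way on the mean; its class, 204 steps computed alike, has a median of 22%, with eight of ten from 21% to 24%: this step lies at the upper edge of that span, within a point of its end. Halved at the median of their reaction energies, -66.6 kcal/mol, these steps show a median of 21% at the saddle points of the more downhill half and of 22% in the other half: within a point of each other: in this class the two halves do not part; this step is of the less downhill half. Its class beside two others computed alike, in the order of their median reaction energies; each gives that median and the median of how far the bonds have come at the saddle points: this step's class, 204 steps: -66.6 kcal/mol, 22%; an uncatalysed four-centre hydrosilylation of carbon dioxide, 44 steps: -12.1 kcal/mol, 49%; an azide-tetrazole ring closure, 421 steps: +1.0 kcal/mol, 36%. Eight of ten or more of the steps of this step's class keep within 2 points of its median; allow for as much on a next step of the class. At the more reliable ωB97M-V/def2-TZVP the median reaction energy for the azide-tetrazole ring closure would be about -5 kcal/mol in place of +1.0 kcal/mol, so over half of the steps counted for it are downhill, not uphill.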